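Which bonds have to be made and broken in `C/[CH:7]=[CH:1]\[CH:5]=[CH2:3].C/[N:2]=[CH:8]/C1CC1>>C[C@@H:7]1[CH:1]=[CH:5][CH2:3][N:2](C)[C@H:8]1C1CC1`? You make two new bonds: C7-C8 and C3-N2. C1-C5 rises to a double bond, and C7-C1, C5-C3 and C8-N2 each drop to a single bond. As drawn, from left to right, this step is a hetero-Diels-Alder reaction of a diene with a heterodienophile. Now look at the groups on the reacting atoms: C7 carries a methyl group, C8 a cyclopropyl group and N2 a methyl group. In the product, C7, C1, C5, C3, N2 and C8 stand in a ring of six atoms, and the double bond of that ring lies between C1 and C5.

Where do the energies come from? The saddle point and the minima on both sides were optimised at B3LYP-D3(BJ)/def2-SVP, in the gas phase. At that saddle point the reacting atoms form a ring of six atoms, and the shape is endo, with the cyclopropyl group as the reference. Every other level you meet in this case is a single point on those geometries. That leaves you with some open questions. How high is the barrier at the level of the geometry? How far does the number differ at each of the other levels? And what becomes of the reaction energy?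

Start with the level of the geometry. Here the level is B3LYP-D3(BJ)/def2-SVP in the gas phase, energies are told in electronic energy and a barrier is measured from the separated molecules, save where something else is named. For the climb to the saddle point, the calculation gives a 29.1 kcal/mol barrier in electronic energy above the separated molecules at B3LYP-D3(BJ)/def2-SVP in the gas phase. For the whole step, you have a reaction energy of -31.1 kcal/mol in electronic energy between the separate, relaxed molecules of the two sides at B3LYP-D3(BJ)/def2-SVP in the gas phase.

Now keep the geometries as they are and go through the remaining levels, one basis set after another. Take M06-2X/6-31G(d) to begin with. What does the barrier come to there? On those geometries, the barrier comes out as a 31.5 kcal/mol barrier in electronic energy above the separated molecules at M06-2X/6-31G(d)//B3LYP-D3(BJ)/def2-SVP in the gas phase. For the whole step, you now have a reaction energy of -36.4 kcal/mol in electronic energy between the separate, relaxed molecules of the two sides at M06-2X/6-31G(d)//B3LYP-D3(BJ)/def2-SVP in the gas phase. How far does that barrier stand from the reference? With B3LYP-D3(BJ)/def2-SVP as the reference, M06-2X/6-31G(d)//B3LYP-D3(BJ)/def2-SVP gives a barrier, counted from the separated molecules, that is 2.4 kcal/mol higher, in electronic energy in the gas phase.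

Then comes M06-2X/6-311+G(d,p). What do you find for the barrier? On the same geometries, the calculation yields a 33.0 kcal/mol barrier in electronic energy above the separated molecules at M06-2X/6-311+G(d,p)//B3LYP-D3(BJ)/def2-SVP in the gas phase. Across the whole step, you find a reaction energy of -32.7 kcal/mol in electronic energy between the separate, relaxed molecules of the two sides at M06-2X/6-311+G(d,p)//B3LYP-D3(BJ)/def2-SVP in the gas phase. And the shift? With B3LYP-D3(BJ)/def2-SVP as the reference, M06-2X/6-311+G(d,p)//B3LYP-D3(BJ)/def2-SVP gives a barrier, counted from the separated molecules, that is 3.9 kcal/mol higher, in electronic energy in the gas phase.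

That leaves M06-2X/def2-TZVP. On those same geometries, you get a 34.9 kcal/mol barrier in electronic energy above the separated molecules at M06-2X/def2-TZVP//B3LYP-D3(BJ)/def2-SVP in the gas phase. The two sides of the step stand at a reaction energy of -30.6 kcal/mol in electronic energy between the separate, relaxed molecules of the two sides at M06-2X/def2-TZVP//B3LYP-D3(BJ)/def2-SVP in the gas phase. What is the shift here? With B3LYP-D3(BJ)/def2-SVP as the reference, M06-2X/def2-TZVP//B3LYP-D3(BJ)/def2-SVP gives a barrier, counted from the separated molecules, that is 5.8 kcal/mol higher, in electronic energy in the gas phase.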